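What could the forecaster see, and what was hidden from it? It had the two drawn structures, the reactant `[H]/N=[C:1](\N)[C@@H:8](N)[C:6](O)=[O:3]` and the product `[H]/N=[C:1](\N)[O:3]/[C:6](O)=[CH:8]/N`, the list of bonds that change, and the method. It had no geometry of the saddle point and no energy.

What do the drawings alone say? In the reactant C1, the carbon that bears the imine nitrogen and an amino group, is bonded to C8. C8 also carries an amino group and is bonded to the carboxyl carbon C6. In the product C1 is bonded to O3. So C8-C1 breaks and C1-O3 forms. C8-C6 rises to a double bond, and C6-O3 drops to a single bond. The reacting atoms C1, C8, C6 and O3 form a ring of four atoms at the transition state.

How did the forecaster get from there to a barrier? The forecaster reasoned that a carbon group shifting between two centres held at a fixed distance by C6 should be intrinsically difficult. It thought that orbital overlap at the migrating carbon would be poor. The forecaster argued that the two nitrogens on C1 could stabilise positive character there, and that the amino group on C8 might ease the flattening of that carbon. It expected these aids to help only somewhat.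

And the look of the saddle point? The forecaster judged that the trade of bonds should cost energy, so it expected a transition state displaced toward the product. It expected a stretched carbon-carbon bond and a carbon-oxygen bond already fairly short.

Which lengths have to be known? The calculation gives lengths of 1.83 Å for C1-O3 and 2.19 Å for C8-C1 at the transition state. Lengths alone leave open how far each bond has changed, and for that a definition is needed: by bond order is meant the Wiberg bond order in the IAO basis, by charge the IAO charge, at B3LYP-D3(BJ)/def2-SVP on the data set's geometries. The calculation then gives a C1-O3 bond order of 0.43 at the transition state and a C8-C1 bond order of 0.31. On how far each has come: C1-O3 has made 42% of its change in bond order, and C8-C1 has made 68% of its change in bond order. On the pair: the two forming and breaking bonds have made 55% of their change in bond order on average. The two framework bonds show a C8-C6 bond order of 1.21 and a C6-O3 bond order of 1.37. Where does the charge sit? The calculation finds C1 with a charge of 0.38 e, C8 with a charge of -0.28 e and O3 with a charge of -0.42 e.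

How high is the saddle point? A convention comes before any energy: unless something else is named, an energy here is an electronic energy at B3LYP-D3/TZVP in the gas phase, and a barrier is counted from the reactant as the data set optimised it on its own. The energies are the RGD1 data set's own, at B3LYP-D3/TZVP; the set assigned the saddle point to this reaction with a trained classifier and reports no path followed from it at a DFT level; bond orders and charges are ours, at B3LYP-D3(BJ)/def2-SVP on the data set's geometries. The calculation gives a barrier of 81.6 kcal/mol in electronic energy at B3LYP-D3/TZVP in the gas phase (above the reactant as the data set optimised it on its own). For the two sides it gives a reaction energy of 26.7 kcal/mol in electronic energy at B3LYP-D3/TZVP in the gas phase (between the molecules of the two sides, each as the data set optimised it on its own). For the way back it gives a 54.9 kcal/mol reverse barrier in electronic energy at B3LYP-D3/TZVP in the gas phase (above the product as the data set optimised it on its own).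

Now the guesses, one at a time. On the forming bond: the blind forecast of 1.90 Å for C1-O3 at the transition state came out 0.07 Å too long, which counts as a hit. On the breaking bond: the forecast of 2.10 Å for C8-C1 came out 0.09 Å too short, which counts as a hit. On the position of the saddle point: the blind forecast that the transition state would be late does not hold: this is a central transition state. On the height: the blind forecast of 56.0 kcal/mol for the barrier in electronic energy at B3LYP-D3/TZVP in the gas phase (above the reactant as the data set optimised it on its own) came out 25.6 kcal/mol too low.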